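Let us start with what stands on the board, `CC(C)(C)C1(C)C[C:4](=[O+:9][O-:2])C1`, a four-membered carbon ring with a methyl and a tert-butyl group on one and the same carbon. Two methylene groups link that carbon to C4, one on each side. C4 holds a double bond to O9, which carries the formal plus charge, and O9 is bonded to O2, which carries the formal minus charge. On the right we write `CC(C)(C)C1(C)C[C:4]2(C1)[O:9][O:2]2`, where a three-membered ring of one carbon and two oxygens has appeared.

The step drawn here, read from left to right, is a closure of a carbonyl oxide to a dioxirane.

Reading the two drawings against each other, C4-O2 forms and C4-O9 drops to a single bond. So we have some questions to put. How close have C4 and O2 come at the saddle point? How much double-bond character does C4-O9 keep there? And which way does charge move as the terminal oxygen swings onto its carbon?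

Take the distance. In the optimised saddle point we find C4-O2 measuring 1.97 Å at the transition state, and the path ends with C4-O2 measuring 1.38 Å at the product end of the path. The bond orders are of Wiberg's kind, in the IAO basis and the charges are IAO charges, at B3LYP-D3(BJ)/def2-SVP. At the saddle point we have a bond order of 0.37 for C4-O2 at the transition state and a bond order of 1.37 for C4-O9. C4-O2 has made 11% of its change in bond order, and the transition state is early.

Now the charges, atom by atom. C4 has a charge of 0.31 e on C4 at the reactant end of the path and a charge of 0.43 e on C4 at the transition state. O2 has a charge of -0.46 e on O2 at the reactant end of the path and a charge of -0.43 e on O2 at the transition state.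

What does the path look like between its ends? The path has a single stage, and the saddle point has a single imaginary frequency of 444i cm-1.

How high is the climb, then? The setting, unless another is named: free energy (harmonic, 1 M), M06-2X/def2-TZVP//B3LYP-D3(BJ)/def2-SVP, the gas phase, with a barrier measured from the reactant at its lowest located minimum. Level after level on the same structures (the saddle point and the minima on both sides, from B3LYP-D3(BJ)/def2-SVP), the barrier in free energy (harmonic, 1 M) above the reactant at its lowest located minimum in the gas phase reads 19.7 kcal/mol at B3LYP-D3(BJ)/def2-SVP, 19.5 kcal/mol at M06-2X/6-31G(d), 19.6 kcal/mol at PBE0-D3(BJ)/def2-TZVP, 19.3 kcal/mol at ωB97X-D/def2-TZVP and 19.5 kcal/mol at M06-2X/def2-TZVP.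

Does a continuum around the molecule matter? At B3LYP-D3(BJ)/def2-SVP, in electronic energy, the SMD (solvation model based on density) continuum model of acetonitrile in place of the gas phase moves the barrier, counted from the reactant at its lowest located minimum, by 0.0 kcal/mol: the two values count as about the same.

And where does the step end? We arrive at a -24.5 kcal/mol reaction energy between the reactant and the product, each at its lowest located minimum, in free energy (harmonic, 1 M) at M06-2X/def2-TZVP//B3LYP-D3(BJ)/def2-SVP in the gas phase.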